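Two bonds have to be made in `C=C[N:2]=[N+:3]=[N-:1].C/[CH:9]=[CH:5]\OC(F)(F)F>>C=C[N:2]1[N:3]=[N:1][C@@H:9](C)[C@H:5]1OC(F)(F)F`: N2-C5 and N1-C9. No bond is drawn as breaking outright. C5-C9 drops to a single bond, and N2-N3 drops to a single bond. Reading the labels, N2 is the azide nitrogen that carries the vinyl group and N1 is the terminal nitrogen; C5 carries the trifluoromethoxy group through its oxygen and C9 carries the methyl group. N2 thus ends up on the oxygen-bearing carbon and N1 on the methyl-bearing carbon. The product holds a ring of five atoms, N2, N3, N1, C9 and C5, with the vinyl group still on N2.

The step drawn here, read from left to right, is a 1,3-dipolar cycloaddition of an azide to an alkene.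

At the saddle point, the reacting atoms form a ring of five atoms. That saddle point and the minima on both sides were optimised at B3LYP-D3(BJ)/def2-SVP, and every other level met below is a single point on those geometries. Two questions are open. How high does the saddle point stand above the separated azide and alkene, and how far does that number differ from one level to another? What does each level give for the reaction energy?

Here the level is B3LYP-D3(BJ)/def2-SVP in the gas phase, energies are told in electronic energy and a barrier is measured from the separated molecules, save where something else is named. For the azide and the alkene, the calculation gives a 14.6 kcal/mol barrier at B3LYP-D3(BJ)/def2-SVP in the gas phase, in electronic energy, above the separated molecules. The step as a whole comes with a reaction energy of -32.2 kcal/mol at B3LYP-D3(BJ)/def2-SVP in the gas phase, in electronic energy, between the separate, relaxed molecules of the two sides.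

The single points come next, one level after another, beginning with B3LYP/6-31G(d). That single point yields a 19.8 kcal/mol barrier at B3LYP/6-31G(d)//B3LYP-D3(BJ)/def2-SVP in the gas phase, in electronic energy, above the separated molecules. For the whole step it has a reaction energy of -27.4 kcal/mol at B3LYP/6-31G(d)//B3LYP-D3(BJ)/def2-SVP in the gas phase, in electronic energy, between the separate, relaxed molecules of the two sides. Going from B3LYP-D3(BJ)/def2-SVP to B3LYP/6-31G(d)//B3LYP-D3(BJ)/def2-SVP, in electronic energy in the gas phase, raises the barrier, counted from the separated molecules, by 5.2 kcal/mol.

The second single point is M06-2X/6-311+G(d,p). On the same geometries the computed result is a 20.6 kcal/mol barrier at M06-2X/6-311+G(d,p)//B3LYP-D3(BJ)/def2-SVP in the gas phase, in electronic energy, above the separated molecules. The step then carries a reaction energy of -35.4 kcal/mol at M06-2X/6-311+G(d,p)//B3LYP-D3(BJ)/def2-SVP in the gas phase, in electronic energy, between the separate, relaxed molecules of the two sides. Going from B3LYP-D3(BJ)/def2-SVP to M06-2X/6-311+G(d,p)//B3LYP-D3(BJ)/def2-SVP, in electronic energy in the gas phase, raises the barrier, counted from the separated molecules, by 6.0 kcal/mol.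

Third comes ωB97X-D/def2-TZVP. Its single point returns a 23.9 kcal/mol barrier at ωB97X-D/def2-TZVP//B3LYP-D3(BJ)/def2-SVP in the gas phase, in electronic energy, above the separated molecules. Beside that barrier stands a reaction energy of -31.6 kcal/mol at ωB97X-D/def2-TZVP//B3LYP-D3(BJ)/def2-SVP in the gas phase, in electronic energy, between the separate, relaxed molecules of the two sides. Going from B3LYP-D3(BJ)/def2-SVP to ωB97X-D/def2-TZVP//B3LYP-D3(BJ)/def2-SVP, in electronic energy in the gas phase, raises the barrier, counted from the separated molecules, by 9.3 kcal/mol.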